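Trust nothing that cannot be read off the drawing. The step as drawn is `C[Si](C)(C)O[C@H:3]1[CH:9]=[N:4][CH2:7]1>>C[Si](C)(C)O/[CH:3]=[CH:9]/[N:4]=[CH2:7]`. On the left stands a ring of four atoms: C3, C9, N4 and C7. C3 carries one hydrogen and an oxygen, and that oxygen is bonded to a silicon with three methyl groups. So the trimethylsilyloxy group sits directly on a reacting atom. C9 carries one hydrogen and is joined to N4 by a double bond. C7 carries two hydrogens and lies between N4 and C3. No atom carries a formal charge. On the right the ring is open: a chain runs from the oxygen through C3, C9 and N4 to C7, which is now a methylene end. C3-C7 breaks. C3-C9 rises to a double bond, N4-C7 rises to a double bond, and C9-N4 drops to a single bond.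

The step drawn here, read from left to right, is a four-electron ring opening of a 1-azetine.

Any height needs its terms stated: what follows is electronic energy at B3LYP-D3(BJ)/def2-SVP in the gas phase wherever nothing else is named, with each barrier counted from the minimum at the reactant end of the path. Any bond order needs them too: the bond orders are of Wiberg's kind, in the IAO basis and the charges are IAO charges.

Go to the bond that breaks. How long is C3-C7 near the start of the stretch in which the bonds change, and what bond order does it have? At 2% of the stretch of the path in which the bonds change the electronic energy at B3LYP-D3(BJ)/def2-SVP in the gas phase is 7.6 kcal/mol above the minimum at the reactant end of the path, with C3-C7 at 1.68 Å (bond order 0.91).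

C7 stays bonded to N4 in the drawn product, and C3 stays bonded to C9. Where, then, does the transition state lie? The transition state lies at 47% of the stretch of the path in which the bonds change, and judged by how far the bond changes have come, the transition state is central.

Is C3-C7 still a bond around the crest of the climb, and what is it worth there? At 49% of the stretch of the path in which the bonds change the electronic energy at B3LYP-D3(BJ)/def2-SVP in the gas phase is 24.6 kcal/mol above the minimum at the reactant end of the path, with C3-C7 at 2.11 Å (bond order 0.53).

At 49% of that stretch the path is not yet at its end: the energy there lies 34.5 kcal/mol above the minimum at the product end of the path. The calculation finds a reaction energy of -9.9 kcal/mol in electronic energy between the minima at the two ends of the path at B3LYP-D3(BJ)/def2-SVP in the gas phase.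

Does the path break into stages anywhere between the two minima? The path runs in one stage.

And how high is the barrier when the energy is taken at two levels? The climb comes out as a 24.6 kcal/mol barrier in electronic energy above the minimum at the reactant end of the path at B3LYP-D3(BJ)/def2-SVP in the gas phase, set beside a 28.3 kcal/mol barrier in electronic energy above the minimum at the reactant end of the path at ωB97M-V/def2-TZVP//B3LYP-D3(BJ)/def2-SVP in the gas phase.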